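Which groups sit on the reacting atoms of `CC[C:8]#[N+:7][CH-:9][C:3](C)=[O:5]>>CC[c:8]1[n:7][cH:9][c:3](C)[o:5]1`?

The step drawn here, read from left to right, is a ring closure of a C-acyl nitrile ylide to an oxazole. An ethyl group sits on C8, and a methyl group sits on C3, which also carries O5 as its carbonyl oxygen. C9, the carbon between N7 and C3, bears one hydrogen.

What is each molecule? On the left stands an open chain with two formal charges: N7 is positive and C9 is negative, and N7 is triply bonded to C8. On the right stands a neutral oxazole, a five-membered ring made up of C8, N7, C9, C3 and O5.

Which bonds are new, and which are gone? C8-O5 is the one new bond, and it closes the ring. The triple bond C8-N7 is gone: with localised bonds drawn in the ring, C8-N7 is a double bond. C3-O5 drops to a single bond, and C9-C3 rises to a double bond.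

By reaction energy is meant the difference between the reactant and the product, each at its lowest located minimum; the comparison is of electronic energies in the gas phase; the geometries come from B3LYP-D3(BJ)/def2-SVP and stay the same at both levels. From B3LYP-D3(BJ)/def2-SVP to B3LYP-D3(BJ)/def2-TZVP this step's reaction energy goes from -40.3 kcal/mol to -38.0 kcal/mol: the reaction energy shifts by +2.3 kcal/mol. For this class (54 counted steps), the same change of level shifts the reaction energy by +2.3 kcal/mol in the median, by +1.6 kcal/mol to +3.0 kcal/mol in eight of ten; among those counted, this step lies inside that span. As to a further step of the class, the class's rule gives that step's reaction energy at B3LYP-D3(BJ)/def2-TZVP as the one at B3LYP-D3(BJ)/def2-SVP plus 2.3 kcal/mol, usually to within 0.7 kcal/mol (how far that span reaches from its median); what the margin covers is the shift's spread among the counted steps, not the error of either level. On this step -40.3 kcal/mol plus 2.3 kcal/mol gives -38.0 kcal/mol, which is the value computed at B3LYP-D3(BJ)/def2-TZVP to the tenth; without the median shift the two values lie 2.3 kcal/mol apart.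

How often such an estimate holds was counted on some computed cases of the class; for further cases it may hold less often.

This step's reaction energy is better taken from ωB97M-V/def2-TZVP, which on the same geometries gives -48.1 kcal/mol.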